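`C/[CH:4]=[C:5](\[C:3](N)=C/O)[NH2:6]>>C[CH:4](/[C:3](N)=C\O)[C-:5]=[NH2+:6]` Of the two bonds that tie the migrating enol carbon to the aminoalkene, the carbon-carbon bond it makes to the methyl-bearing alkene carbon and the carbon-carbon bond it gives up to the amino-bearing alkene carbon, which has come furthest at the transition state? As drawn, the reactant is a diene with an amino group on each inner carbon, a methyl group at one terminus and a hydroxyl group at the other. The enol fragment migrates along the neighbouring alkene: C3-C4 forms and C3-C5 breaks.

In the order reactant end of the path, transition state, product end, the bonds that change have these Wiberg orders (IAO basis, at B3LYP-D3(BJ)/def2-SVP): C3-C4 0.01, 0.47, 0.98; C3-C5 1.02, 0.76, 0.01; C5-N6 1.11, 1.11, 1.68; C5-C4 1.73, 1.31, 1.04. In the three-membered ring of carbon atoms at the saddle point, among the bonds that form or break the one furthest along at the transition state is C3-C4, which forms, at 47% of its change in bond order; the one least far along is C3-C5, which breaks, at 26%. In the mode that belongs to the single imaginary frequency of 566i cm-1 at the transition state, C3-C4 has the largest share of the stretching of the two forming and breaking bonds: 93%.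

Atom by atom, the IAO charge, at B3LYP-D3(BJ)/def2-SVP, in e at the reactant end of the path, the transition state, the product end: N6 -0.50, -0.50, -0.31; C5 0.09, -0.17, -0.10; C3 0.01, 0.07, -0.01; C4 -0.22, -0.01, -0.10. C5 is the alkene carbon that bears the amino nitrogen N6 and is drawn in the product with a formal negative charge beside a positive nitrogen; among the labelled atoms C5 has become more negative by 0.26 e on the way to the transition state, more than any other. C4 is the neighbouring alkene carbon, which carries the methyl group and one hydrogen and is drawn in the product with four single bonds; on the way to the transition state C4 has become more positive by 0.21 e: the largest such shift among the labelled atoms. Reactant end of the path, transition state, product end: in that order, the sum of the Wiberg orders of the changing bonds that end at one atom: C5 (C3-C5, C5-N6 and C5-C4): 3.86, 3.18, 2.73, the transition state's neither the lowest nor the highest of the three by as much as 0.10; C4 (C3-C4 and C5-C4): 1.74, 1.78, 2.02, the transition state's neither the lowest nor the highest of the three by as much as 0.10.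

For this migration of the enol carbon C3, the calculation gives a barrier of 64.3 kcal/mol in electronic energy above the minimum at the reactant end of the path at ωB97M-V/def2-TZVP//B3LYP-D3(BJ)/def2-SVP in the gas phase.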